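The path starts at the reactant end, with every bond still as drawn on the left of `C[Si](C)(C)c1cc[c:3](-[c:7]2[n:1][o:6][c:4](=O)[o:9]2)cn1>>C[Si](C)(C)c1cc[c:3]([N:1]=[C:7]=[O:9])cn1.O=[C:4]=[O:6]`. As drawn, from left to right, this step is a loss of carbon dioxide from a dioxazolone to an isocyanate (the Lossen type).

The starting material, `C[Si](C)(C)c1cc[c:3](-[c:7]2[n:1][o:6][c:4](=O)[o:9]2)cn1`, is two rings joined by one carbon-carbon bond, C3-C7. One ring is a pyridine. The other is the five-membered dioxazolone, whose ring atoms run C7, N1, O6, C4, O9 and back to C7. C7 carries the pyridine, and C4 carries the carbonyl oxygen outside the ring. N1 has two neighbours, C7 and O6, and bears no hydrogen. O6 stands between N1 and C4, and O9 stands between C4 and C7.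

On the pyridine, C3 is the carbon that carries the dioxazolone. Both ring carbons beside it bear hydrogen. The pyridine nitrogen is meta to C3. The trimethylsilyl group stands para to C3, on the carbon next to that nitrogen.

The right side of the reaction holds two molecules: the pyridyl isocyanate `C[Si](C)(C)c1cc[c:3]([N:1]=[C:7]=[O:9])cn1` and carbon dioxide, `O=[C:4]=[O:6]`. Getting there takes one new bond and three broken ones. C3-N1 forms, which puts the pyridine carbon on nitrogen. C3-C7 breaks, which takes the pyridine off the carbon that held it. N1-O6 breaks and C4-O9 breaks, and these two cuts divide the five-membered ring into two fragments.

One fragment is C4 with O6 and the carbonyl oxygen. O6-C4 rises to a double bond, and this fragment leaves as carbon dioxide. The other fragment is C7 with N1 and O9. C7-O9 rises to a double bond, and these three atoms become the isocyanate group on C3. The trimethylsilyl group and the pyridine nitrogen come through as drawn on both sides.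

Energies are electronic, at B3LYP-D3(BJ)/def2-SVP in the gas phase, counted from the minimum at the reactant end of the path; how far a bond has come means the share made of its change in Wiberg bond order between the path's two ends. 42.0 kcal/mol is the barrier, -46.4 kcal/mol the reaction energy. At the saddle point C3-N1 measures 2.15 Å (bond order 0.16), C3-C7 measures 1.53 Å (bond order 0.85), N1-O6 measures 1.93 Å (bond order 0.35) and C4-O9 measures 2.14 Å (bond order 0.19). The 65 steps of its class, computed alike, have a median of 45% for how far the four forming and breaking bonds have come at the saddle point, and eight of ten lie between 44% and 46%; here it is 45% on the mean: this step lies at that median. Of these steps the half with a reaction energy of -46.0 kcal/mol or under has its saddle points at a median of 45%, the other half at 46%: within a point of each other: in this class the two halves do not part; this step is of the more downhill half. Three classes, computed alike and ordered by their median reaction energies, each with that median and, behind it, the median of how far the bonds have come at its saddle points: this step's class, 65 steps: -46.0 kcal/mol, 45%; a ring closure of an alpha-diazoimine to a 1,2,3-triazole, 54 steps: -22.4 kcal/mol, 20%; a [2+2] cycloreversion of a cyclobutanone to a ketene and an alkene, 32 steps: +22.7 kcal/mol, 52%. A next step of this step's class has one point to allow for around the class's median: eight of ten or more of its steps keep within that.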